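`C[Si](C)(C)C[C@:4]1(C)[CH:9]=[CH:7][O:8]1>>C[Si](C)(C)C/[C:4](C)=[CH:9]/[CH:7]=[O:8]`

`CC(C)(C)[C@:4]1(C)[CH:9]=[CH:7][O:8]1>>CC(C)(C)/[C:4](C)=[CH:9]/[CH:7]=[O:8]`

Each of the two reactions drawn here, read from left to right, is a four-electron ring opening of a 2H-oxete.

The single change between the two structures is the group on C4: a (trimethylsilyl)methyl group in the (trimethylsilyl)methyl member, a tert-butyl group in the tert-butyl member. Each reactant is a four-membered ring holding one oxygen atom and one carbon-carbon double bond. The ring atoms in sequence are C4, C9, C7 and O8, with the double bond between C7 and C9. C4 carries a methyl group and the varied group, and so has four different substituents. In the (trimethylsilyl)methyl member a methylene carbon joins C4 to a silicon atom bearing three methyl groups; in the tert-butyl member a quaternary carbon bearing three methyl groups is bonded directly to C4. The reacting atoms are the same in both reactions. O8-C4 breaks and the ring opens, so the varied group sits on an atom of the bond that breaks. No bond forms between atoms that stood unbonded in the reactant. C9-C4 rises to a double bond, O8-C7 rises to a double bond, and C7-C9 drops to a single bond. Each product is an open-chain unsaturated aldehyde: C7 is the aldehyde carbon, O8 its oxygen, and C4 keeps the methyl group and the varied group on the C9-C4 double bond.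

No structure is optimised anew in the solvent model: the geometries are the gas-phase ones; electronic energy and the level B3LYP-D3(BJ)/def2-SVP hold for every barrier here; a gap is called only where it is larger than 1.0 kcal/mol; the two barriers have one kind of zero: the reactant at its lowest located minimum.

The (trimethylsilyl)methyl member's barrier stands at 14.8 kcal/mol and the tert-butyl member's at 23.9 kcal/mol in the gas phase: the two lie 9.1 kcal/mol apart, and the (trimethylsilyl)methyl member has the lower barrier.

For the (trimethylsilyl)methyl member the barrier in a conductor-like polarizable continuum model of toluene is 13.8 kcal/mol, for the tert-butyl member it is 22.6 kcal/mol, a gap of 8.8 kcal/mol with the (trimethylsilyl)methyl member as the lower.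

The change from the gas phase to the conductor-like model of toluene moves the (trimethylsilyl)methyl member's barrier by -1.0 kcal/mol and the tert-butyl member's by -1.3 kcal/mol; taken as the tert-butyl member's barrier less the (trimethylsilyl)methyl member's, the gap is +9.1 kcal/mol in the gas phase and +8.8 kcal/mol in the conductor-like model of toluene, a move of 0.3 kcal/mol.

With 368 pairs of 264 reactions of this class counted, 1.0 kcal/mol is the median size of a barrier's move and 0.2 kcal/mol that of a gap's; eight of ten gaps move by 0.5 kcal/mol or less; 296 of the pairs have a gap that is called in the gas phase: in the conductor-like model of toluene the order is kept in 289 of these, turned round in none and too close to call in 7; the count holds this pair too.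

Where a further pair of the class comes in, the estimate of the gap in the conductor-like model of toluene is the gap in the gas phase, to within 0.5 kcal/mol in eight cases of ten; a single barrier is another matter: its median move, 1.0 kcal/mol, is at least twice the gap's, 0.2 kcal/mol; how true the continuum model is lies outside these numbers.

This pair's gap moves by 0.3 kcal/mol, within the 0.5 kcal/mol that eight of ten keep; and the order stands: the lower barrier is the (trimethylsilyl)methyl member's in the gas phase and in the conductor-like model of toluene.

How often such an estimate holds was counted on some computed cases of the class; for further cases it may hold less often.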